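The forecaster pictured the acyl cyanide unit being taken apart, with each of its parts handed to one carbon of the enamide double bond. The structures themselves set the frame. The reactant is `C/[C:8](N[C:3](=O)[C:2]#N)=[CH:6]/N` and the product is `C[C:8]1([CH:6](N)[C:2]#N)N[C:3]1=O`. In the reactant, C3 is the carbonyl carbon; it is bonded to the amide nitrogen and to the cyano carbon C2. C8 carries the methyl group and the same amide nitrogen, and it is drawn with a double bond to C6, which bears the amino group. In the product, C3-C8 is a new bond, so C3, C8 and the nitrogen make a ring of three atoms. C6-C2 forms as well, and C3-C2 breaks. C8-C6 drops to a single bond. The four reacting atoms C3, C8, C6 and C2 form a ring of four atoms at the transition state.

The forecaster reasoned that the amino group on C6 pushes electron density through the double bond toward C8. It reasoned that C8 would then attack the carbonyl carbon C3. The cyano group was thought to leave a carbonyl carbon readily and to be a good partner for C6. Against these points the forecaster argued that the small lactam ring of the product would cost a great deal of energy. It thought that the reactant would also give up the stabilisation of its conjugated enamide. The step was expected to go up in energy, and the barrier was expected to be high. The forecaster concluded that the transition state should lie close to the product and thus be late. It expected C3-C2 to be largely broken there. The new C6-C2 contact was expected to be advanced though somewhat long.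

The RGD1 data set gives the saddle point and the energies: electronic energies at B3LYP-D3/TZVP in the gas phase, each side as the set optimised it. Ours, on the set's geometries, are the bond orders (Wiberg, IAO basis) and the IAO charges, at B3LYP-D3(BJ)/def2-SVP. The set assigned the saddle point to this reaction with a trained classifier, and it reports no path followed from it at a DFT level.

The geometry comes next. The saddle point shows lengths of 1.53 Å for C3-C8 and 2.38 Å for C6-C2 and 2.14 Å for C3-C2 at the transition state. Of the two contacts of the cyano carbon, C6-C2 at the transition state, 2.38 Å, is longer than C3-C2, 2.14 Å. The bond orders describe the same picture in another measure: the calculation gives a bond order of 0.76 for C3-C8 at the transition state, a bond order of 0.16 for C6-C2 and a bond order of 0.33 for C3-C2. For the former double bond it gives a bond order of 1.08 for C8-C6. Each value can be set against the change of that bond between reactant and product. On the ring closure: C3-C8 stands at 85% of its change in bond order. On the two bonds of the cyano carbon: C3-C2 stands at 67% of its change in bond order, and C6-C2 stands at 15% of its change in bond order. Over the whole set, the three forming and breaking bonds have made 56% of their change in bond order on average. The calculation also gives a synchronicity of 0.64 at the transition state. The charges place 0.46 e on C3 at the transition state and -0.25 e on C2.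

The energies come after the geometry. The calculation gives an 85.6 kcal/mol barrier above the reactant. Between the two sides it gives a reaction energy that comes to 31.4 kcal/mol. For the back reaction it gives a reverse barrier above the product that comes to 54.2 kcal/mol.

The verdicts can now be given item by item. On the breaking bond: the blind forecast of 2.05 Å for C3-C2 at the transition state was 0.09 Å too short, which counts as a hit. On the bond from the cyano carbon to C6: the forecast of 2.20 Å for C6-C2 was 0.18 Å too short. On the position of the saddle point: the blind forecast that the transition state would be late does not hold: the transition state is central. On the height of the climb: the blind forecast of 45.0 kcal/mol for the barrier was 40.6 kcal/mol too low.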